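Take only what the drawing shows: `CO[CH:1]=[CH2:10].O=[N+]([O-])c1ccc([C:4](=[O:8])[O:6][OH:7])cc1>>CO[C@H:1]1[CH2:10][O:7]1.O=[N+]([O-])c1ccc([C:4]([OH:8])=[O:6])cc1`. C1 bears a methoxy group, and C10 beside it is a methylene end with no other group. In the other molecule, C4 carries a benzene ring with a nitro group opposite it, a double bond to O8 and a single bond to O6. O6 is joined to O7, and O7 holds H7.

The step drawn here, read from left to right, is an epoxidation of an alkene by a peracid (the Prilezhaev reaction).

Read across the arrow, C10-O7, C1-O7 and H7-O8 form, while O7-H7 and O7-O6 break. C10-C1 drops to a single bond, O6-C4 rises to a double bond and C4-O8 drops to a single bond. One product as drawn holds a three-membered ring. O7 is the atom to watch: it must end up on both C10 and C1 and part from both O6 and H7. H7 must move from O7 to O8. A drawing is silent on order and cost, and a sceptic asks for both.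

Any figure here stands on its terms: the level here is B3LYP-D3(BJ)/def2-SVP in the gas phase and the kind of energy electronic energy, save where another is named; a barrier is measured from the complex of the two partners. Bond orders need terms as well: the bond orders are of Wiberg's kind, in the IAO basis and the charges are IAO charges.

How far does O7 stand from C10 and C1 at the point nearest the reactant end, and what of O7-H7 and O7-O6? The point at 3% of the stretch of the path in which the bonds change has an electronic energy at B3LYP-D3(BJ)/def2-SVP in the gas phase of 9.1 kcal/mol above the complex of the two partners, with 2.36 Å for C10-O7 (bond order 0.09), 2.59 Å for C1-O7 (0.05), 1.76 Å for H7-O8 (0.09), 0.99 Å for O7-H7 (0.76), 1.54 Å for O7-O6 (0.85).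

And where does the transition state lie? The transition state is reached at 22% of the stretch of the path in which the bonds change. How high does it stand? The calculation gives a 13.8 kcal/mol barrier above the complex of the two partners, in electronic energy at B3LYP-D3(BJ)/def2-SVP in the gas phase. Beside it goes a 23.2 kcal/mol barrier above the complex of the two partners, in electronic energy at ωB97M-V/def2-TZVP//B3LYP-D3(BJ)/def2-SVP in the gas phase.

How far have the bond changes come there? Judged by how far the bond changes have come at the transition state, 21% on average (under 40% early, over 60% late), the transition state is early; the per cent of the stretch says where it lies on the way, which is another measure. Which of the two new bonds to O7 from carbon has come further at that saddle point? C10-O7 is further along than C1-O7 at the transition state. And O7-O6 against O7-H7? At the transition state, O7-H7 is less advanced than O7-O6.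

What, then, have O7-O6 and C10-O7 become at the next point? The point at 25% of the stretch of the path in which the bonds change has an electronic energy at B3LYP-D3(BJ)/def2-SVP in the gas phase of 13.6 kcal/mol above the complex of the two partners, with 2.02 Å for C10-O7 (bond order 0.38), 2.36 Å for C1-O7 (0.15), 1.69 Å for H7-O8 (0.12), 1.00 Å for O7-H7 (0.74), 1.83 Å for O7-O6 (0.49). The point at 25% of that stretch is not the path's end: its energy stands 66.6 kcal/mol above the minimum at the product end of the path. The step as a whole has a reaction energy between the minima at the two ends of the path, in electronic energy at B3LYP-D3(BJ)/def2-SVP in the gas phase that comes to -53.0 kcal/mol.

Do the bonds change together or one after the other? Along the path C10-O7 changes before C1-O7, and along the path C1-O7 lags behind O7-O6. By what point have C10-O7 and C1-O7 each made half of their change? C10-O7 has made half of its change by 31% of the stretch of the path in which the bonds change, and C1-O7 has made half of its change by 75% of that stretch. And the two bonds at H7, do they part company? Along the path H7-O8 and O7-H7 change together. The path runs in two stages through a single transition state, with no minimum between them.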